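Let us write the step on the board and stand in front of the bare structures: `c1cc([C:5]([CH:1]=[C:3]=[O:9])=[O:8])ccn1.C[CH:10]=[O:7]>>C[C@H:10]1[O:8][C:5](c2ccncc2)=[CH:1][C:3](=[O:9])[O:7]1`. The forecaster thought that the ketene central carbon C3 would be a very hard electrophile.

As drawn, from left to right, this step is a [4+2] cycloaddition of an alpha-oxoketene with a carbonyl compound to a 1,3-dioxin-4-one. Partner A is `[O:9]=[C:3]=[CH:1][C:5](=[O:8])c1ccncc1`, which bears C1, C3, C5, O8 and O9, and partner B is `C[CH:10]=[O:7]`, which bears O7 and C10.

We can read off the drawing what has to change. Two bonds form, O8-C10 and C3-O7. C5-C1 rises to a double bond, and C1-C3, O8-C5 and C10-O7 each drop to a single bond. The pyridine ring stays on C5, the methyl group stays on C10, and O9 stays on C3. The product holds a six-membered ring with two oxygens in it.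

Now we go back to that first thought and follow it along. The forecaster reasoned that a lone pair on the aldehyde oxygen O7 could attack C3 with no real disruption of the pi system. It expected this attack to be easy. The forecaster judged the aldehyde carbon C10 to be only modestly electrophilic, and it expected the O8-C10 bond to stay well behind. The forecaster assumed that the pyridyl ring on C5 would be mildly electron withdrawing. It reasoned that this ring should help the oxa-diene unit accept the attack. The forecaster concluded that the transition state would be early because the attack on C3 should be easy and the cyclization exothermic. It expected C3-O7 to be partly made at that point. The forecaster guessed a figure for the barrier from these same considerations.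

Now we turn to the calculated structures and take the new bonds one at a time. We begin at the product end of the path, where the calculation has C3-O7 measuring 1.38 Å at the product end of the path. Back at the saddle point, the optimised structure shows C3-O7 measuring 2.08 Å at the transition state. The forecast of 1.80 Å for C3-O7 is 0.28 Å shorter than the calculated value.

The next bond to put on the board is the one that joins the two oxygen-bearing ends of the ring. Its final value is O8-C10 measuring 1.43 Å at the product end of the path. The optimised saddle point has O8-C10 measuring 2.33 Å at the transition state. The forecast of 2.40 Å for O8-C10 is 0.07 Å longer than the calculated value and counts as a hit.

Lengths are one measure, and bond orders are another. Bond orders are Wiberg bond orders in the IAO basis and charges are IAO charges, at B3LYP-D3(BJ)/def2-SVP. Inside the skeleton of partner A we see a bond order of 1.17 for C5-C1 at the transition state, a bond order of 1.65 for O8-C5 and a bond order of 1.48 for C1-C3. Next to these stand a bond order of 1.75 for C10-O7 and a bond order of 2.05 for O9-C3. The two new bonds show a bond order of 0.10 for O8-C10 and a bond order of 0.21 for C3-O7.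

How far along the path does that place us? O8-C10 has made 10% of its change in bond order, and C3-O7 has made 21% of its change in bond order. On average the two forming bonds stand at 15% of their change in bond order. The blind forecast that the transition state would be early holds: the saddle point is early.

Turning to charge, partner A has taken up 0.10 e of charge at the transition state, and partner B has given up 0.10 e of charge at the transition state.

That leaves the energies, and we should fix the convention before we write any of them down. The level is ωB97M-V/def2-TZVP//B3LYP-D3(BJ)/def2-SVP in the gas phase and the energies are given in electronic energy, unless something else is named; a barrier is counted from the separated molecules. Over the step as drawn we have a -33.0 kcal/mol reaction energy in electronic energy between the separate, relaxed molecules of the two sides at ωB97M-V/def2-TZVP//B3LYP-D3(BJ)/def2-SVP in the gas phase.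

What does it cost to bring each molecule into its shape at the saddle point? Partner A comes with an electronic distortion energy of partner A of 11.7 kcal/mol at B3LYP-D3(BJ)/def2-SVP in the gas phase. Partner B comes with an electronic distortion energy of partner B of 0.9 kcal/mol at B3LYP-D3(BJ)/def2-SVP in the gas phase. Against these two entries we write an electronic interaction energy of -15.8 kcal/mol between the two distorted partners at the transition state at B3LYP-D3(BJ)/def2-SVP in the gas phase.

One number is still missing from the board, the height of the climb. The calculation gives the step a barrier in electronic energy above the separated molecules at ωB97M-V/def2-TZVP//B3LYP-D3(BJ)/def2-SVP in the gas phase that comes to 2.0 kcal/mol. The blind forecast of 12.0 kcal/mol for the barrier in electronic energy above the separated molecules at ωB97M-V/def2-TZVP//B3LYP-D3(BJ)/def2-SVP in the gas phase lies 10.0 kcal/mol over the calculated value.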